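The groups on the reacting atoms can be read straight off the drawn step, `Fc1ccccc1[C:2]#[N+:5][N-:6][C:8](C(F)(F)F)=[CH2:7]>>Fc1ccccc1[C:2]1=[N:5][N:6]=[C:8](C(F)(F)F)[CH2:7]1`. C2 carries an ortho-fluorophenyl ring and a triple bond to N5, which bears the formal positive charge. N6 bears the formal negative charge and links N5 to C8. C8 holds a trifluoromethyl group and a double bond to C7, and C7 is a methylene end with two hydrogens. The open chain has an aryl-bearing carbon at one end and an unsubstituted methylene carbon at the other.

The step drawn here, read from left to right, is a 1,5-electrocyclisation of an N-vinyl nitrile imine.

Which bonds have to change? The two ends of the chain meet: C2-C7 forms. The product, `Fc1ccccc1[C:2]1=[N:5][N:6]=[C:8](C(F)(F)F)[CH2:7]1`, holds a five-membered ring, and the drawing shows no formal charges on it. To reach that drawing, C2-N5 drops to a double bond, N6-C8 rises to a double bond and C8-C7 drops to a single bond, in the same step. The trifluoromethyl group stays on C8 and the aryl ring stays on C2, and C2 and C8 are both ring atoms.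

What remains open is how far the new bond has come at the transition state, whether the neighbouring bonds have moved with it, and whether charge passes between the two ends of the chain. Here, by bond order is meant the Wiberg bond order in the IAO basis, by charge the IAO charge, at B3LYP-D3(BJ)/def2-SVP.

The optimised transition state has C2-C7 at 2.37 Å at the transition state; the product has C2-C7 at 1.50 Å at the product end of the path. The saddle point carries C2-C7 with a bond order of 0.34 at the transition state, and C2-C7 has covered 28% of the way to its product bond order. Along the chain it has N6-C8 with a bond order of 1.33, C2-N5 with a bond order of 1.97 and C8-C7 with a bond order of 1.53.

Does charge pass between the chain ends on the way up? The reactant has C2 with a charge of 0.07 e at the reactant end of the path and C7 with a charge of -0.35 e. The saddle point has C2 with a charge of 0.06 e at the transition state and C7 with a charge of -0.35 e.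

Where does this point lie between reactant and product, and do the bonds change in a single stretch or in separate phases? This is an early transition state, and along the path the bonds change in one stage.

What does it cost to reach this structure? For the energies, the level is ωB97M-V/def2-TZVP//B3LYP-D3(BJ)/def2-SVP in the gas phase, the energies are given in electronic energy and a barrier is counted from the reactant at its lowest located minimum, unless something else is named. The climb comes out as a 16.6 kcal/mol barrier above the reactant at its lowest located minimum, in electronic energy at ωB97M-V/def2-TZVP//B3LYP-D3(BJ)/def2-SVP in the gas phase.

And where does the step end? The calculation puts the whole step at a reaction energy of -48.5 kcal/mol between the reactant and the product, each at its lowest located minimum, in electronic energy at ωB97M-V/def2-TZVP//B3LYP-D3(BJ)/def2-SVP in the gas phase.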